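Take nothing on trust, and begin at the reactant end of the path, with the two molecules still apart on the page: `Clc1ccccc1[N+:1]#[C-:3].C[c:5]1[n:2][n:7][c:6](C)[n:10][n:11]1>>C[C@:5]12/[C:3](=[N:1]\c3ccccc3Cl)[C@:6](C)([N:7]=[N:2]1)[N:10]=[N:11]2`.

Read the left side atom by atom. In the left-hand molecule N1 carries a benzene ring, with a chlorine on the ring carbon next to the one bonded to N1. N1 is triple-bonded to C3, the terminal carbon; N1 bears the formal positive charge and C3 the formal negative one. The right-hand molecule is a six-membered ring of four nitrogens and two carbons. Walk round it: C5, N2, N7, C6, N10, N11, and back to C5. C5 and C6 each bear a methyl group.

Now the right side. C3 has two new neighbours: C3-C5 forms and C3-C6 forms, and no bond is drawn as broken. C5 and C6 are now joined three ways: through C3, through the pair N2 and N7, and through the pair N11 and N10. Each of these two carbons holds four neighbours. As drawn, N7-N2 and N11-N10 are double bonds, while C5-N2, C5-N11, N10-C6 and C6-N7 are single bonds. C3-N1 is a double bond to a nitrogen that still carries the aryl ring.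

The step drawn here, read from left to right, is a [4+1] cycloaddition of an isocyanide to a 1,2,4,5-tetrazine.

So one carbon, C3, has to bond to two ring carbons with two nitrogens between them on either side. A sceptic wants that shown on the path, point by point, and wants a height for it. The terms come before any height. Unless something else is named, an energy here is an electronic energy at B3LYP-D3(BJ)/def2-SVP in the gas phase, and a barrier is counted from the complex of the two partners. For the bonds, the bond orders are of Wiberg's kind, in the IAO basis and the charges are IAO charges.

Where, then, does the transition state lie? The transition state lies at 44% of the stretch of the path in which the bonds change. What stands at C3 at that point, with C5 and C6 on either side? 44% into the stretch of the path in which the bonds change, the electronic energy at B3LYP-D3(BJ)/def2-SVP in the gas phase stands at 19.7 kcal/mol above the complex of the two partners; C3-C5 is 2.03 Å long (bond order 0.39), C3-C6 is 2.08 Å long (0.36).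

How high is the climb? The step has a barrier of 19.7 kcal/mol in electronic energy above the complex of the two partners at B3LYP-D3(BJ)/def2-SVP in the gas phase. Beside that figure stands a barrier of 22.0 kcal/mol in electronic energy above the complex of the two partners at ωB97M-V/def2-TZVP//B3LYP-D3(BJ)/def2-SVP in the gas phase.

How far have the two forming bonds come at the transition state? The two forming bonds have made 42% of their change in bond order at the transition state, on average: by that measure (under 40% early, over 60% late) it is central; where it lies on the way, in per cent of the stretch, is another measure. The path has a single stage.

What do C3-C5 and C3-C6 look like further along? 76% into the stretch of the path in which the bonds change, the electronic energy at B3LYP-D3(BJ)/def2-SVP in the gas phase stands at 6.8 kcal/mol above the complex of the two partners; C3-C5 is 1.63 Å long (bond order 0.79), C3-C6 is 1.64 Å long (0.79).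

At 76% of that stretch the path is not yet at its end: the energy there lies 9.4 kcal/mol above the minimum at the product end of the path. The step has a -2.6 kcal/mol reaction energy in electronic energy between the minima at the two ends of the path at B3LYP-D3(BJ)/def2-SVP in the gas phase.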